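The bonds to be made and broken are named by the labels in `CCC(=O)c1cccc[c:2]1[N+:6]#[C-:3]>>CCC(=O)c1cccc[c:2]1[C:3]#[N:6]`: C2-C3 forms and C2-N6 breaks. As drawn, from left to right, this step is a rearrangement of an isocyanide to a nitrile.

The reactant, `[C-:3]#[N+:6][c:2]1ccccc1C(=O)CC`, is a six-membered benzene ring with two substituents on neighbouring ring carbons. C2 is a ring carbon and carries the isocyano group through N6. The adjacent ring carbon carries a propanoyl group, whose ketone carbonyl carbon is bonded directly to the ring and bears an ethyl group on its other side. The remaining four ring carbons each bear a hydrogen. C2 therefore has three bonded neighbours as drawn: two ring carbons and N6. Within the isocyano group, N6 is joined to C3 by a triple bond, and C3 is the terminal atom, bonded to nothing else. As drawn, N6 carries a formal positive charge and C3 a formal negative charge, while the molecule as a whole is neutral. The two atoms of this group exchange their places relative to the ring, and the triple bond between them is drawn on both sides of the arrow. What is new in the product, `CCC(=O)c1cccc[c:2]1[C:3]#[N:6]`, is the bond from C2 to C3: C3 now stands on the ring, N6 is the terminal atom, and a cyano group sits next to the propanoyl group, with neither atom carrying a formal charge. The propanoyl group and the four ring hydrogens stand unchanged on both sides of the arrow.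

Geometries from B3LYP-D3(BJ)/def2-SVP; on them electronic energies in the gas phase, barriers from the reactant at its lowest located minimum. This step's barrier reads 41.9 kcal/mol at B3LYP-D3(BJ)/def2-SVP and 37.0 kcal/mol at ωB97M-V/def2-TZVP, a move by -4.9 kcal/mol. Among the 192 steps of its class computed alike the median move is -5.0 kcal/mol; between -5.7 kcal/mol and -4.8 kcal/mol lie eight of ten: this step lies inside that span. Add the class's median to a barrier at B3LYP-D3(BJ)/def2-SVP: in eight of ten or more of these steps the sum lay within 0.7 kcal/mol of the barrier at ωB97M-V/def2-TZVP; on a next step of the class allow for as much. For this step the sum is 36.9 kcal/mol and the barrier at ωB97M-V/def2-TZVP 37.0 kcal/mol: 0.1 kcal/mol apart, within the allowance.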